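Question: how does the triene `C=C/C=C(\C=C)C(OC)OC` close to the ring compound `COC(OC)C1=CCCC=C1`, where on the path does the saddle point lie, and how high is the climb?

Start with the groups as drawn in `COC(OC)/[C:1](=[CH:7]/[CH:5]=[CH2:4])[CH:6]=[CH2:9]>>COC(OC)[C:1]1=[CH:6][CH2:9][CH2:4][CH:5]=[CH:7]1`. C1 carries the dimethoxymethyl group, a carbon with two methoxy groups, and it also carries the vinyl group made of C6 and C9. C1 is doubly bonded to C7, and C7 is joined to C5, which is doubly bonded to the methylene end C4. C4 and C9 are thus the two unsubstituted methylene ends of a chain of six carbons. The product is a six-membered ring with two double bonds.

The bond changes can be read off directly. C4-C9 forms. C5-C7 rises to a double bond, and C1-C6 rises to a double bond. C4-C5 drops to a single bond, C7-C1 drops to a single bond, and C6-C9 drops to a single bond.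

What would one expect from the structures alone? The forecaster reasoned that the two outer vinyl groups lie on the same side of the central double bond, so that the chain ends should be able to meet with no prior isomerisation. It reasoned that the dimethoxymethyl group is a saturated spectator on an inner carbon. The forecaster concluded that the barrier should lie close to that of the unsubstituted parent closure. The forecaster thought that bond making and the double-bond shifts would happen as one event, and it therefore expected a central transition state. The forecaster pictured a smooth descent with no intermediate, so it expected a path in one stage.

Now the path itself, from the reactant end onward. Two conventions come in here: the level is B3LYP-D3(BJ)/def2-SVP in the gas phase and the energies are given in electronic energy, unless something else is named; a barrier is counted from the minimum at the reactant end of the path; and by bond order is meant the Wiberg bond order in the IAO basis, by charge the IAO charge.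

The thing to look at near the start is the distance between the two methylene ends: at 4% of the stretch of the path in which the bonds change the electronic energy at B3LYP-D3(BJ)/def2-SVP in the gas phase is 6.5 kcal/mol above the minimum at the reactant end of the path, with C4-C9 at 2.84 Å (bond order 0.06).

Next, look at the same pair of atoms at the top of the profile: at 50% of that stretch the energy is 18.6 kcal/mol, with C4-C9 at 2.28 Å (bond order 0.41). On the location of the saddle point, the transition state comes at 50% of the stretch of the path in which the bonds change. The blind forecast that the transition state would be central holds: judged by how far the bond changes have come, the transition state is central.

How do the six bond changes spread over the path? The forecast that the path would run in one stage holds: along the path the bonds change in one stage.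

How high is the climb? The profile has an 18.6 kcal/mol barrier in electronic energy above the minimum at the reactant end of the path at B3LYP-D3(BJ)/def2-SVP in the gas phase. A single-point energy on the same geometries yields a 23.0 kcal/mol barrier in electronic energy above the minimum at the reactant end of the path at ωB97M-V/def2-TZVP//B3LYP-D3(BJ)/def2-SVP in the gas phase. As for the height, the blind forecast of 29.0 kcal/mol for the barrier in electronic energy above the minimum at the reactant end of the path at B3LYP-D3(BJ)/def2-SVP in the gas phase lies 10.4 kcal/mol over the calculated value.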